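Which bonds have to be made, and which have to give way, in `O=[N+]([O-])/[CH:8]=[CH:7]/[CH:1]=[CH2:6].C/[N:9]=[CH:5]/C1CCC1>>C[N:9]1[CH2:6][CH:1]=[CH:7][C@@H:8]([N+](=O)[O-])[C@H:5]1C1CCC1`? C8-C5 and C6-N9 are the two new bonds. C5-N9 drops to a single bond. On the other partner, C8-C7 drops to a single bond, C1-C6 drops to a single bond, and C7-C1 rises to a double bond. In the product, N9, C6, C1, C7, C8 and C5 make up a ring of six atoms, with the nitro group on C8, the cyclobutyl group on C5 and the methyl group on N9.

The step drawn here, read from left to right, is a hetero-Diels-Alder reaction of a diene with a heterodienophile.

What has to be known next? First, a structure for the saddle point, and the level at which it was found. The saddle point and the minima on both sides were optimised at B3LYP-D3(BJ)/def2-SVP. At the saddle point the reacting atoms form a ring of six atoms, and the shape is endo, with cyclobutyl as the reference group. Every other level below is a single point on those geometries.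

That leaves two open questions. How high is the barrier at each level? And what does each level give for the reaction energy? Every number has to carry its level, and a careful reader asks for each one by name.

The level is B3LYP-D3(BJ)/def2-SVP in the gas phase, the energies are given in electronic energy and a barrier is counted from the separated molecules, unless something else is named. The step has a barrier that comes to 13.1 kcal/mol in electronic energy above the separated molecules at B3LYP-D3(BJ)/def2-SVP in the gas phase. What does the first single point give? It returns a barrier that comes to 17.6 kcal/mol in electronic energy above the separated molecules at B3LYP-D3(BJ)/def2-TZVP//B3LYP-D3(BJ)/def2-SVP in the gas phase. The second single point, with another name on both method and basis set, brings a barrier that comes to 15.8 kcal/mol in electronic energy above the separated molecules at M06-2X/6-31G(d)//B3LYP-D3(BJ)/def2-SVP in the gas phase. The third yields a barrier that comes to 16.3 kcal/mol in electronic energy above the separated molecules at ωB97X-D/def2-SVP//B3LYP-D3(BJ)/def2-SVP in the gas phase.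

Now the far end of the path: where do the relaxed products stand against the separated molecules at each level? The step carries a -33.7 kcal/mol reaction energy in electronic energy between the separate, relaxed molecules of the two sides at B3LYP-D3(BJ)/def2-SVP in the gas phase. The first single point reports a -24.0 kcal/mol reaction energy in electronic energy between the separate, relaxed molecules of the two sides at B3LYP-D3(BJ)/def2-TZVP//B3LYP-D3(BJ)/def2-SVP in the gas phase. The second brings a -39.7 kcal/mol reaction energy in electronic energy between the separate, relaxed molecules of the two sides at M06-2X/6-31G(d)//B3LYP-D3(BJ)/def2-SVP in the gas phase. The third closes the set with a -41.9 kcal/mol reaction energy in electronic energy between the separate, relaxed molecules of the two sides at ωB97X-D/def2-SVP//B3LYP-D3(BJ)/def2-SVP in the gas phase.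

One question remains for the saddle point: how big is each gap against the geometry's own level, taken one level at a time? With B3LYP-D3(BJ)/def2-SVP as the reference, B3LYP-D3(BJ)/def2-TZVP//B3LYP-D3(BJ)/def2-SVP gives a barrier, counted from the separated molecules, that is 4.5 kcal/mol higher, in electronic energy in the gas phase. Next, with B3LYP-D3(BJ)/def2-SVP as the reference, M06-2X/6-31G(d)//B3LYP-D3(BJ)/def2-SVP gives a barrier, counted from the separated molecules, that is 2.7 kcal/mol higher, in electronic energy in the gas phase. Finally, with B3LYP-D3(BJ)/def2-SVP as the reference, ωB97X-D/def2-SVP//B3LYP-D3(BJ)/def2-SVP gives a barrier, counted from the separated molecules, that is 3.2 kcal/mol higher, in electronic energy in the gas phase. Outside that comparison, ωB97M-V/def2-TZVP, which benchmarks usually find more accurate, gives this step a barrier of 20.1 kcal/mol and a reaction energy of -34.4 kcal/mol on the same geometries.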